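Question: how far apart lie the barriers of the step below in two kinds of calculation, does the step go with its class, and what is to be allowed for on a next step of that class?

In `[H][H].NNN=[C:6]=[O:2]>>NN/N=[CH:6]/[OH:2]` the carbon C6 sits between O2 and a nitrogen, and that nitrogen carries a chain of two further nitrogens. O2 is a terminal oxygen with C6 as its one neighbour, and C6 bears no hydrogen. The molecule `NNN=C=O` is an isocyanate whose nitrogen has no hydrogen of its own: the middle nitrogen of the chain bears one hydrogen and the terminal nitrogen two. The other reactant, `[H][H]`, is dihydrogen, made of Ha and Hb with no further group on either atom. A class means here the same pattern of bonds that form, break or change their order, between the same elements; its members are steps of two public data sets, computed anew.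

In this step two molecules become one. Ha-Hb breaks, and the two hydrogens end on the two atoms of the carbon-oxygen double bond of the isocyanate group. In the product `NN/N=[CH:6]/[OH:2]` the new bonds are C6-Hb and O2-Ha: C6 now bears a hydrogen, O2 is a hydroxyl oxygen, and C6-O2 drops to a single bond. The double bond between C6 and the neighbouring nitrogen is drawn in the reactant and in the product alike, and the two further nitrogens keep their hydrogens. C6, O2, Ha and Hb are the reacting atoms, and at the saddle point they form a ring of four atoms.

The geometries come from B3LYP-D3(BJ)/def2-SVP; the barriers, electronic energies in the gas phase, count from the separated molecules. From B3LYP/def2-SVP to B3LYP-D3(BJ)/def2-SVP this step's barrier goes from 65.4 kcal/mol to 64.1 kcal/mol: by -1.3 kcal/mol. Eight of ten of the 44 steps of its class computed alike show a move between -2.7 kcal/mol and -1.7 kcal/mol, with a median of -2.2 kcal/mol: this step lies over the upper end of that span. In eight of ten or more of these steps the class's median, added to the barrier at B3LYP/def2-SVP, gave the barrier at B3LYP-D3(BJ)/def2-SVP to within 0.5 kcal/mol: on a next step of the class computed alike allow for that much. For this step the sum is 63.2 kcal/mol and the barrier at B3LYP-D3(BJ)/def2-SVP 64.1 kcal/mol: 0.9 kcal/mol apart, outside the allowance; with nothing added the two barriers lie 1.3 kcal/mol apart; this step is itself among the 44 steps counted.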